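The one bond that has to be made in `C[C:8]#[N+:1][N-:6]/[C:3](C)=[N:7]/Cc1ccccc1>>C[c:8]1[n:1][n:6][c:3](C)[n:7]1Cc1ccccc1` is C8-N7, and no bond breaks as drawn. The reactant is an open chain running C8, N1, N6, C3, N7, with a formal positive charge on N1 and a formal negative charge on N6. C8 and C3 each carry a methyl group, and N7 carries the benzyl group. Joining the two ends of that chain closes a five-membered ring, and the product has no formal charges. As drawn, from left to right, this step is a ring closure of an N-imidoyl nitrile imine to a 4H-1,2,4-triazole. Around the ring, N6-C3 gains double-bond character and C3-N7 drops to a single bond, while C8-N1, drawn as a triple bond in the reactant, stands as a ring bond in the product.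

The saddle point and the minima on both sides were optimised at B3LYP-D3(BJ)/def2-SVP in the gas phase; three further levels are single points on those geometries. How high is the barrier to closing the ring, and how far does its number differ from level to level? What does the whole step come to in energy? Here energies are given in electronic energy at B3LYP-D3(BJ)/def2-SVP in the gas phase, unless something else is named, and a barrier is counted from the reactant at its lowest located minimum.

The closure of C8-N7 has to pass a barrier in electronic energy above the reactant at its lowest located minimum at B3LYP-D3(BJ)/def2-SVP in the gas phase that comes to 5.1 kcal/mol. The first single point yields a barrier in electronic energy above the reactant at its lowest located minimum at M06-2X/6-31G(d)//B3LYP-D3(BJ)/def2-SVP in the gas phase that comes to 5.2 kcal/mol. The second brings a barrier in electronic energy above the reactant at its lowest located minimum at M06-2X/6-311+G(d,p)//B3LYP-D3(BJ)/def2-SVP in the gas phase that comes to 5.0 kcal/mol. The third single point yields a barrier in electronic energy above the reactant at its lowest located minimum at ωB97X-D/6-311+G(d,p)//B3LYP-D3(BJ)/def2-SVP in the gas phase that comes to 4.0 kcal/mol.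

Now the step as a whole, from the open chain to the ring. On the geometry's own level, the step has a reaction energy in electronic energy between the separate, relaxed molecules of the two sides at B3LYP-D3(BJ)/def2-SVP in the gas phase that comes to -57.5 kcal/mol. The first single point assigns it a reaction energy in electronic energy between the separate, relaxed molecules of the two sides at M06-2X/6-31G(d)//B3LYP-D3(BJ)/def2-SVP in the gas phase that comes to -64.3 kcal/mol. The second assigns it a reaction energy in electronic energy between the separate, relaxed molecules of the two sides at M06-2X/6-311+G(d,p)//B3LYP-D3(BJ)/def2-SVP in the gas phase that comes to -62.4 kcal/mol. The third assigns it a reaction energy in electronic energy between the separate, relaxed molecules of the two sides at ωB97X-D/6-311+G(d,p)//B3LYP-D3(BJ)/def2-SVP in the gas phase that comes to -64.2 kcal/mol.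

There remain the shifts of the barrier against the level of the geometry, taken in the same sequence. Going from B3LYP-D3(BJ)/def2-SVP to M06-2X/6-31G(d)//B3LYP-D3(BJ)/def2-SVP, in electronic energy in the gas phase, moves the barrier, counted from the reactant at its lowest located minimum, by 0.1 kcal/mol, which counts as about the same. Going from B3LYP-D3(BJ)/def2-SVP to M06-2X/6-311+G(d,p)//B3LYP-D3(BJ)/def2-SVP, in electronic energy in the gas phase, moves the barrier, counted from the reactant at its lowest located minimum, by 0.1 kcal/mol, which counts as about the same. Going from B3LYP-D3(BJ)/def2-SVP to ωB97X-D/6-311+G(d,p)//B3LYP-D3(BJ)/def2-SVP, in electronic energy in the gas phase, lowers the barrier, counted from the reactant at its lowest located minimum, by 1.1 kcal/mol.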